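The allyl member: `CC[C:8]#[N+:9][CH2-:7].C=CC[CH:4]=[CH2:5]>>C=CC[C@@H:4]1[C:8](CC)=[N:9][CH2:7][CH2:5]1`

The cyclopropyl member: `CC[C:8]#[N+:9][CH2-:7].C1CC1[CH:4]=[CH2:5]>>CC[C:8]1=[N:9][CH2:7][CH2:5][C@H:4]1C1CC1`

As drawn, from left to right, either reaction is a 1,3-dipolar cycloaddition of a nitrile ylide to an alkene.

Same in both reactions: the nitrile ylide. C8 carries an ethyl group and is triply bonded to N9, which holds the formal positive charge. N9 is also bonded to the methylene end C7, which holds the formal negative charge. The alkene partner has a shared core too: a terminal double bond C4-C5, with C5 a methylene end and C4 bearing one hydrogen and the group that varies. Two bonds form, C8-C4 and C7-C5, in the allyl member and the cyclopropyl member alike, and none breaks. C4-C5 drops to a single bond, and C8-N9 drops to a double bond. The one change is the group on C4, an atom that gains a bond. In the allyl member, a methylene carbon links C4 to a second terminal double bond, which stays as drawn. In the cyclopropyl member, C4 is bonded directly to a three-membered carbon ring, which stays closed as drawn. Each product is a five-membered ring containing one nitrogen and one carbon-nitrogen double bond. In both products C8 keeps the ethyl group and C4 keeps the varied group.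

The level B3LYP-D3(BJ)/def2-SVP and the gas phase apply to every barrier here; either member's barrier starts from the separated molecules; two barriers that lie 1.0 kcal/mol or less apart count as too close to call; both kinds of energy rest on the geometries computed at B3LYP-D3(BJ)/def2-SVP, and the harmonic frequencies are computed there too; zero-point-corrected means that the zero-point energy of the harmonic vibrations is added to the electronic energy.

For the allyl member the barrier in electronic energy is 2.5 kcal/mol, for the cyclopropyl member it is 4.1 kcal/mol: the allyl member has the lower barrier, by 1.6 kcal/mol.

In the zero-point-corrected energy one finds a barrier of 3.7 kcal/mol for the allyl member and of 5.2 kcal/mol for the cyclopropyl member; the allyl member's is the lower by 1.5 kcal/mol.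

The allyl member's barrier moves by +1.2 kcal/mol from electronic energy to the zero-point-corrected energy, the cyclopropyl member's by +1.1 kcal/mol; the gap between the two, counted as the cyclopropyl member's barrier less the allyl member's, changes from +1.6 kcal/mol to +1.5 kcal/mol, by 0.1 kcal/mol.

With 35 pairs of 53 reactions of this class counted, the same change of the kind of energy moves a barrier by 1.3 kcal/mol in the median and a pair's gap by 0.1 kcal/mol, sizes without sign; eight of ten gaps move by 0.3 kcal/mol or less; among the 23 pairs with a called gap in electronic energy the order is the same in the zero-point-corrected energy for 23, the other way round for none and too close to call for none; the count takes in this pair too.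

For a further pair of this class, the estimate of the gap in the zero-point-corrected energy is the gap in electronic energy, to within 0.3 kcal/mol in eight cases of ten; a barrier by itself moves by 1.3 kcal/mol in the median, at least twice as far as a gap (0.1 kcal/mol); these numbers are on the change of the kind of energy alone, not on how true the harmonic treatment is.

Here the gap moves by 0.1 kcal/mol, which is within the allowance of 0.3 kcal/mol; and the order stands: the lower barrier is the allyl member's in electronic energy and in the zero-point-corrected energy.

How often such an estimate holds was counted on some computed cases of the class; for further cases it may hold less often.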